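Picture what the forecaster had to work with: the drawn structures, the list of bonds that change, and the question. It had no geometry of the saddle point and no energy of any kind. You are in the same position for the next few minutes, so look at the drawing with me.

The reactant is `[H]/N=[N:6]\[CH:9](C)[C:4](=C)[C:1](N)=O`. C9 carries a methyl group and the diazene nitrogen N6. Its neighbour C4 carries a methylene group by a double bond and the amide carbon C1. On the product side you find two molecules, `C=[C:4]=[CH:9]C` and `[H]/N=[N:6]\[C:1](N)=O`. What has to change between the two drawings? C1-N6 forms, C1-C4 breaks, and C9-N6 breaks. The reacting atoms C1, C4, C9 and N6 make a ring of four atoms at the transition state.

How did the forecaster argue about the barrier? The forecaster reasoned that the carbonyl group on C1 would ease the shift of the amide carbon from carbon to nitrogen. It reasoned that the amino group on C1 would make that carbon less ready to take up the nitrogen lone pair, which should slow the step. It expected a cost from building the allene and from the tight four-atom arrangement. It thought the carbonyl group would keep the barrier below what a fully forbidden shift would demand.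

What about the lengths? The forecaster expected the new C1-N6 bond to be long at the saddle point, since it thought that nitrogen would have to approach the carbonyl carbon roughly perpendicular to its plane. It expected C9-N6 to be stretched, but to a value under that of the forming bond. With forming and breaking bonds both judged about equally developed, the forecaster concluded that the transition state would be central.

The energies are electronic energies at B3LYP-D3/TZVP in the gas phase, each side as the set optimised it, each molecule on its own: the energies and the saddle point come from the RGD1 data set, which assigned the saddle point to this reaction with a trained classifier and reports no path followed from it at a DFT level. Ours are the bond orders (Wiberg, IAO basis) and the IAO charges, at B3LYP-D3(BJ)/def2-SVP on the set's geometries.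

Begin with the geometry, bond by bond. Where does the amide carbon sit relative to its new partner? The optimised saddle point has a C1-N6 distance of 1.69 Å at the transition state. On that length, the forecast of 2.10 Å for C1-N6 came out 0.41 Å too long. Beside it stands C1-N6 with a bond order of 0.63.

Now the bond that nitrogen gives up. The same structure shows a C9-N6 distance of 2.14 Å. The forecast of 1.95 Å for C9-N6 came out 0.19 Å too short. One bond of the set remains. For it the calculation finds a C1-C4 distance of 1.83 Å. Compare the two breaking bonds by their bond orders: the bond order of C9-N6 at the transition state, 0.35, is smaller than that of C1-C4, 0.52. The carbon-carbon bond that becomes part of the allene appears as C9-C4 with a bond order of 1.32 at the transition state.

How far has each bond come? In shares of the change between reactant and products, C1-N6 has made 68% of its change in bond order, and C9-N6 has made 64% of its change in bond order. For the remaining one, C1-C4 has made 46% of its change in bond order. You can set them against each other: at the transition state, C1-N6 and C9-N6 are about equally far along, and at the transition state, C9-N6 is further along than C1-C4. The spread among them is expressed by a synchronicity of 0.89 at the transition state. On average the three forming and breaking bonds stand at 59% of their change in bond order at the transition state. As for where the saddle point lies between the two sides, the blind forecast that the transition state would be central holds: this is a central transition state.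

Only the energies are left. What does the separation into allene and diazene carboxamide cost? The data set has a reaction energy that comes to 28.2 kcal/mol. For the back reaction it has a 38.6 kcal/mol reverse barrier above the separate products. And how high is the step itself? In the forward direction you meet a barrier of 66.8 kcal/mol above the reactant. Set beside that figure, the blind forecast of 36.0 kcal/mol for the barrier came out 30.8 kcal/mol too low.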